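I read the drawing: `c1cc([c:6]c(c1OC)OC[CH:3]=[CH2:5])/C=C/C(=O)c1c(O)c2C=CC(C)(Oc2cc1)C>>c1cc(C(/C=C/c2ccc(c3[c:6]2[C@H:3](CO3)[CH2:5])OC)=O)c(c2c1OC(C=C2)(C)C)O`. C6 is the radical carbon of the aryl ring. One neighbour of C6 carries the long enone chain. The other neighbour carries the ether oxygen, and that oxygen links through a methylene group to C3. C3 is the inner alkene carbon and C5 is the terminal methylene. C3-C6 has to form. C5-C3 becomes a single bond. I commit to that reading.

This is a five-membered ring closure by an aryl radical on an allyl group.

What should the structures alone promise? The forecaster reasoned that the aryl radical would be very reactive. It expected that trading a weak pi bond for a strong sigma bond would give a strong driving force and an early transition state. The forecaster reasoned that the allyl group would have to rotate out of its extended shape. That cost should add to the barrier of the addition itself. The forming bond should be long at an early transition state, but the forecaster thought the five-membered ring would pull it in a little.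

Now I turn to the calculation. The structures and energies stem from OrbMol v2 (a neural network potential). One convention now: gas-phase electronic energy is meant, counted from the reactant-side minimum.

In the reactant I find C5-C3 at 1.32 Å in the path's first minimum. The transition state has a C3-C6 length of 2.35 Å at the saddle point and a C5-C3 distance of 1.34 Å in the transition structure. On the new bond, the forecast of 2.29 Å for C3-C6 was 0.06 Å too short. The product shows C3-C6 of length 1.52 Å at the end of the path and a C5-C3 distance of 1.49 Å at the path's end.

How high is the step? I get a 3.7 kcal/mol barrier. The blind guess of 5.5 kcal/mol for the barrier was 1.8 kcal/mol too high. The path was traced from one starting conformer.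

Where does it finish? The calculation finds a -34.0 kcal/mol reaction energy between the minima at either end. The potential was trained to match ωB97M-V/def2-TZVPD.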